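Two bonds have to be made in `O=C1CC[N+:2](=[CH2:3])[N-:8]1.COC[CH:4]=[CH2:1]>>COC[C@H:4]1[CH2:3][N:2]2CCC(=O)[N:8]2[CH2:1]1`: C3-C4 and N8-C1. Nothing on the drawing is cut right through. C3-N2 drops to a single bond, and C4-C1 drops to a single bond.

On the left, `[CH2:3]=[N+:2]1CCC(=O)[N-:8]1` is a five-membered ring made of a carbonyl carbon, two methylene groups and two nitrogens. N8 is bonded to the carbonyl carbon and carries the negative charge. N2 carries the positive charge and the outside methylene C3. In the partner `[CH2:1]=[CH:4]COC`, C1 is the bare methylene end of the alkene and C4 carries the methoxymethyl group. Joining C3 to C4 and N8 to C1 gives `COC[C@H:4]1[CH2:3][N:2]2CCC(=O)[N:8]2[CH2:1]1`, where two five-membered rings share both nitrogens and the methoxymethyl group stays on C4. Both formal charges are gone on the right.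

As drawn, from left to right, this step is a 1,3-dipolar cycloaddition of an azomethine imine to an alkene.

The saddle point for this step and the minima on both sides were optimised at B3LYP-D3(BJ)/def2-SVP, and the saddle point has the endo shape. Every other level here is a single point on those geometries. How high is the saddle point above the starting materials? How much energy is released over the step? And how far does each figure move once the level is changed? I want those answers before I quote any barrier.

What follows is electronic energy at B3LYP-D3(BJ)/def2-SVP in the gas phase, with each barrier counted from the separated molecules, wherever nothing else is named. The calculation's starting figure is a barrier that comes to 4.3 kcal/mol in electronic energy above the separated molecules at B3LYP-D3(BJ)/def2-SVP in the gas phase. For the step as a whole it gives a -44.6 kcal/mol reaction energy in electronic energy between the separate, relaxed molecules of the two sides at B3LYP-D3(BJ)/def2-SVP in the gas phase.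

Now leave the structures alone and change the level. The first single point carries a barrier that comes to 4.9 kcal/mol in electronic energy above the separated molecules at M06-2X/6-31G(d)//B3LYP-D3(BJ)/def2-SVP in the gas phase. That same single point also has a -50.6 kcal/mol reaction energy in electronic energy between the separate, relaxed molecules of the two sides at M06-2X/6-31G(d)//B3LYP-D3(BJ)/def2-SVP in the gas phase. From B3LYP-D3(BJ)/def2-SVP to M06-2X/6-31G(d)//B3LYP-D3(BJ)/def2-SVP the barrier, counted from the separated molecules, moves by 0.6 kcal/mol: the two values count as about the same; both barriers are in electronic energy in the gas phase.

Next the functional stays and the basis set is changed. What does that do to the barrier? The second single point holds a barrier that comes to 10.3 kcal/mol in electronic energy above the separated molecules at M06-2X/def2-TZVP//B3LYP-D3(BJ)/def2-SVP in the gas phase. Beside it stands a -43.7 kcal/mol reaction energy in electronic energy between the separate, relaxed molecules of the two sides at M06-2X/def2-TZVP//B3LYP-D3(BJ)/def2-SVP in the gas phase. From B3LYP-D3(BJ)/def2-SVP to M06-2X/def2-TZVP//B3LYP-D3(BJ)/def2-SVP the barrier, counted from the separated molecules, rises by 6.0 kcal/mol; both barriers are in electronic energy in the gas phase.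

Last, the basis set stays and the functional is changed. What do the two figures become there? The third single point has a barrier that comes to 11.0 kcal/mol in electronic energy above the separated molecules at ωB97X-D/def2-TZVP//B3LYP-D3(BJ)/def2-SVP in the gas phase. Beside it stands a -45.3 kcal/mol reaction energy in electronic energy between the separate, relaxed molecules of the two sides at ωB97X-D/def2-TZVP//B3LYP-D3(BJ)/def2-SVP in the gas phase. From B3LYP-D3(BJ)/def2-SVP to ωB97X-D/def2-TZVP//B3LYP-D3(BJ)/def2-SVP the barrier, counted from the separated molecules, rises by 6.7 kcal/mol; both barriers are in electronic energy in the gas phase.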